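`COC(=O)C[C@:4]12O[C@H:7]([CH:1]=[CH:8]1)[C:2](C(F)(F)F)=[C:9]2C(F)(F)F`

What changes along with the barrier when the group on C4 changes?

I begin with one member, `COC(=O)C[C@@]12C=C[C@@H](O1)C(C(F)(F)F)=C2C(F)(F)F`. Its whole reaction is `COC(=O)C[C@:4]12O[C@H:7]([CH:1]=[CH:8]1)[C:2](C(F)(F)F)=[C:9]2C(F)(F)F>>COC(=O)C[c:4]1o[cH:7][c:2](C(F)(F)F)[c:9]1C(F)(F)F.[CH:8]#[CH:1]`. I read the skeleton. C4 and C7 are the two bridgeheads, joined through an oxygen. From C4, one path runs over C8 and C1 to C7. The other runs over C9 and C2 to C7. C1 and C8 carry hydrogens. C2 and C9 carry the trifluoromethyl groups. Two bonds break: C4-C8 and C7-C1. C1 and C8 leave as acetylene, `C#C`. What stays behind is a five-membered ring holding the oxygen, a furan. All five members share this.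

Now the difference. Only the group on C4 varies. It sits directly on a reacting atom, and C4 also holds C8, C9 and the bridging oxygen. I sort the members by the atom that joins the group to C4. In `FC(F)(F)C1=C(C(F)(F)F)[C@]2(c3cccc(Cl)c3)C=C[C@H]1O2`, `FC(F)(F)C1=C(C(F)(F)F)[C@@]2(c3ccc(Br)cc3)C=C[C@@H]1O2` and `FC(F)(F)C1=C(C(F)(F)F)[C@]2(c3ccco3)C=C[C@H]1O2`, that atom is an unsaturated ring carbon. In `COC(=O)C[C@@]12C=C[C@@H](O1)C(C(F)(F)F)=C2C(F)(F)F` and `FC(F)(F)C1=C(C(F)(F)F)[C@]2(C3OCCO3)C=C[C@H]1O2`, it is a saturated carbon: a methylene in the first, a ring carbon between two oxygens in the second. I keep those two groups in mind.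

How high is the climb? Energies are given in electronic energy at ωB97M-V/def2-TZVP//B3LYP-D3(BJ)/def2-SVP in the gas phase, unless something else is named, and a barrier is counted from the reactant at its lowest located minimum. I start with two of the unsaturated attachments: in the calculation, the barrier in electronic energy above the reactant at its lowest located minimum at ωB97M-V/def2-TZVP//B3LYP-D3(BJ)/def2-SVP in the gas phase for the 2-furyl member, 39.9 kcal/mol, and that for the 4-bromophenyl member, 39.7 kcal/mol, are about the same. Now the third of them, beside a saturated one: the barrier in electronic energy above the reactant at its lowest located minimum at ωB97M-V/def2-TZVP//B3LYP-D3(BJ)/def2-SVP in the gas phase for the 3-chlorophenyl member, 39.7 kcal/mol, is lower than that for the 1,3-dioxolan-2-yl member, 41.9 kcal/mol. Next comes a 40.9 kcal/mol barrier in electronic energy above the reactant at its lowest located minimum at ωB97M-V/def2-TZVP//B3LYP-D3(BJ)/def2-SVP in the gas phase for the (methoxycarbonyl)methyl member. The whole spread comes out as a range of 2.2 kcal/mol between the lowest and the highest value of the barrier in electronic energy above the reactant at its lowest located minimum at ωB97M-V/def2-TZVP//B3LYP-D3(BJ)/def2-SVP in the gas phase in the series.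

I test one quantity at a time. I take the reaction energy of the whole change. The calculation lines the members up, in rising order of the reaction energy in electronic energy between the separate, relaxed molecules of the two sides at ωB97M-V/def2-TZVP//B3LYP-D3(BJ)/def2-SVP in the gas phase: the 2-furyl member, 14.0 kcal/mol, and the 4-bromophenyl member, 14.4 kcal/mol, and the 3-chlorophenyl member, 14.5 kcal/mol, about the same; the (methoxycarbonyl)methyl member, 15.6 kcal/mol; the 1,3-dioxolan-2-yl member, 17.6 kcal/mol. Does the reaction energy go along with the barrier here?

Among the five members, in every pair that differs in both, the lower barrier in electronic energy above the reactant at its lowest located minimum at ωB97M-V/def2-TZVP//B3LYP-D3(BJ)/def2-SVP in the gas phase goes with the lower reaction energy between the separate, relaxed molecules of the two sides.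

Now the transition state itself. For what comes next, the charges are IAO charges and the bond orders are of Wiberg's kind, in the IAO basis, at B3LYP-D3(BJ)/def2-SVP. Where on the path does it stand? The calculation finds that the transition state is central in all five members. How do the two breaking bonds compare? I take the saturated attachments: at the transition state of the (methoxycarbonyl)methyl member, C4-C8 and C7-C1 are about equally far along. The second one gets the same question: at the transition state of the 1,3-dioxolan-2-yl member, C4-C8 and C7-C1 are about equally far along. For an unsaturated attachment I take one case: C4-C8 stands at 65% of its change in bond order at the transition state of the 2-furyl member, and C7-C1 stands at 52% of its change in bond order.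

The group sits on C4. What charge does that atom carry? In the computed structures, in rising order of the charge on C4 at the transition state: the 1,3-dioxolan-2-yl member, 0.17 e; the 2-furyl member, 0.20 e, and the 3-chlorophenyl member, 0.20 e, and the 4-bromophenyl member, 0.20 e, and the (methoxycarbonyl)methyl member, 0.22 e, about the same.

One distance remains. How long is C7-C1 at the transition state? Across the optimised structures, in rising order of the length of C7-C1 at the transition state: the 2-furyl member, 2.02 Å; the 3-chlorophenyl member, 2.06 Å, and the 4-bromophenyl member, 2.06 Å, about the same; the (methoxycarbonyl)methyl member, 2.13 Å, and the 1,3-dioxolan-2-yl member, 2.14 Å, about the same. Does the C7-C1 distance go along with the barrier here?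

Among the five members, in every pair that differs in both, the lower barrier in electronic energy above the reactant at its lowest located minimum at ωB97M-V/def2-TZVP//B3LYP-D3(BJ)/def2-SVP in the gas phase goes with the shorter C7-C1 distance at the transition state.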